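`CC/[N:7]=[C:9](\C)[O:5][C:1](=O)c1ccc(C#N)cc1`

The bonds at stake are N7-C1 and O5-C1, in the step drawn as `CC/[N:7]=[C:9](\C)[O:5][C:1](=O)c1ccc(C#N)cc1>>CC[N:7]([C:9](C)=[O:5])[C:1](=O)c1ccc(C#N)cc1`. N7-C1 forms and O5-C1 breaks, and C9-O5 rises to a double bond and C9-N7 drops to a single bond. The atoms C1, O5, C9 and N7 run in a chain in the reactant, so the group on C1 passes from O5 to N7 within one molecule. As drawn, from left to right, this step is a Mumm rearrangement.

How high is the saddle point between the two structures? Does that height stay put when the kind of energy changes, and from where is it to be counted? Here the level is ωB97M-V/def2-TZVP//B3LYP-D3(BJ)/def2-SVP in the gas phase, energies are told in electronic energy and a barrier is measured from the reactant at its lowest located minimum, save where something else is named. The calculation places the saddle point at a barrier of 20.7 kcal/mol in electronic energy above the reactant at its lowest located minimum at ωB97M-V/def2-TZVP//B3LYP-D3(BJ)/def2-SVP in the gas phase.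

Zero-point energy is the next term, and with it the saddle point lies at a barrier of 19.6 kcal/mol in electronic energy with zero-point energy above the reactant at its lowest located minimum at ωB97M-V/def2-TZVP//B3LYP-D3(BJ)/def2-SVP in the gas phase. Set beside the bare electronic value, the barrier, counted from the reactant at its lowest located minimum, falls by 1.1 kcal/mol when electronic energy with zero-point energy takes the place of electronic energy at B3LYP-D3(BJ)/def2-SVP in the gas phase. Enthalpy comes next, with a barrier of 19.4 kcal/mol in enthalpy above the reactant at its lowest located minimum at ωB97M-V/def2-TZVP//B3LYP-D3(BJ)/def2-SVP in the gas phase. On the same comparison, the barrier, counted from the reactant at its lowest located minimum, falls by 1.3 kcal/mol when enthalpy takes the place of electronic energy at B3LYP-D3(BJ)/def2-SVP in the gas phase.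

The free energy of activation is the difference in Gibbs free energy between the saddle point and the starting minimum, the quantity that enters the rate constant in transition state theory. In free energy the saddle point stands at a barrier of 20.5 kcal/mol in free energy (harmonic, 1 atm) above the reactant at its lowest located minimum at ωB97M-V/def2-TZVP//B3LYP-D3(BJ)/def2-SVP in the gas phase. For this kind of energy, the barrier, counted from the reactant at its lowest located minimum, moves by 0.2 kcal/mol when free energy (harmonic, 1 atm) takes the place of electronic energy at B3LYP-D3(BJ)/def2-SVP in the gas phase: the two values count as about the same. Low modes are treated apart in the next count, which places the saddle point at a barrier of 20.1 kcal/mol in free energy (low modes after Grimme, 1 atm) above the reactant at its lowest located minimum at ωB97M-V/def2-TZVP//B3LYP-D3(BJ)/def2-SVP in the gas phase. A change of standard state is the last item on this line: the harmonic treatment has a barrier of 20.5 kcal/mol in free energy (harmonic, 1 M) above the reactant at its lowest located minimum at ωB97M-V/def2-TZVP//B3LYP-D3(BJ)/def2-SVP in the gas phase, and the low-mode treatment has a barrier of 20.1 kcal/mol in free energy (low modes after Grimme, 1 M) above the reactant at its lowest located minimum at ωB97M-V/def2-TZVP//B3LYP-D3(BJ)/def2-SVP in the gas phase.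

Up to here each figure has been counted from the zero named in it. The path offers a starting point of its own, and from it the climb comes out as a barrier of 18.1 kcal/mol in electronic energy above the minimum at the reactant end of the path at ωB97M-V/def2-TZVP//B3LYP-D3(BJ)/def2-SVP in the gas phase.

Where does the step lead? In `CC[N:7]([C:9](C)=[O:5])[C:1](=O)c1ccc(C#N)cc1`, N7 is bonded to C1, C9 and the ethyl group, and C1 and C9 each carry a carbonyl oxygen. The path closes with a -15.1 kcal/mol reaction energy in electronic energy between the minima at the two ends of the path at ωB97M-V/def2-TZVP//B3LYP-D3(BJ)/def2-SVP in the gas phase. The same path shows a -16.6 kcal/mol reaction energy in electronic energy between the minima at the two ends of the path at B3LYP-D3(BJ)/def2-SVP in the gas phase.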